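Exam question: for the step `[CH2:9]=[N+:1]=[N-:4].c1coc([C:2]#[CH:5])c1>>c1coc([C:2]2=[CH:5][N:4]=[N:1][CH2:9]2)c1`, how high is the barrier at the level of the geometry, and what do three further levels give for the barrier and the reaction energy on those same geometries?

The ring of reacting atoms at the saddle point has five atoms: C9, N1, N4, C5 and C2, closed by the two bonds that form, C9-C2 and N4-C5. The structures show what each atom brings. In `[CH2:9]=[N+:1]=[N-:4]`, C9 is a methylene end joined to N1, which carries a positive formal charge, and N1 is joined to N4, which carries a negative one. In `[CH:5]#[C:2]c1ccco1`, the triple bond C2-C5 stands on a furan ring: C2 bears that ring and C5 bears a hydrogen. The methylene end C9 thus becomes bonded to the ring-bearing carbon C2, and the terminal nitrogen N4 to C5. In `[CH:5]1=[C:2](c2ccco2)[CH2:9][N:1]=[N:4]1`, both formal charges are gone. C9-N1 drops to a single bond. C2-C5, a triple bond in the alkyne, is drawn double in the product, and C2 still bears the furan ring.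

As drawn, from left to right, this step is a 1,3-dipolar cycloaddition of a diazo compound to an alkyne.

Two questions remain open. How high does the saddle point lie above the separated molecules, and how far does that number differ from level to level?

The saddle point and the minima on both sides were optimised at B3LYP-D3(BJ)/def2-SVP, and each further level in this answer is a single point on those geometries. Here the level is B3LYP-D3(BJ)/def2-SVP in the gas phase, energies are told in electronic energy and a barrier is measured from the separated molecules, save where something else is named. The calculation finds a 10.8 kcal/mol barrier in electronic energy above the separated molecules at B3LYP-D3(BJ)/def2-SVP in the gas phase. For the step as a whole, it gives a reaction energy that comes to -58.1 kcal/mol in electronic energy between the separate, relaxed molecules of the two sides at B3LYP-D3(BJ)/def2-SVP in the gas phase.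

What does M06-2X/6-311+G(d,p) give on these geometries? The step has a 13.3 kcal/mol barrier in electronic energy above the separated molecules at M06-2X/6-311+G(d,p)//B3LYP-D3(BJ)/def2-SVP in the gas phase. Its two sides are separated by a reaction energy that comes to -57.6 kcal/mol in electronic energy between the separate, relaxed molecules of the two sides at M06-2X/6-311+G(d,p)//B3LYP-D3(BJ)/def2-SVP in the gas phase. Going from B3LYP-D3(BJ)/def2-SVP to M06-2X/6-311+G(d,p)//B3LYP-D3(BJ)/def2-SVP, in electronic energy in the gas phase, raises the barrier, counted from the separated molecules, by 2.5 kcal/mol.

What does M06-2X/def2-TZVP, with its other basis set, give on the same geometries? On those geometries, the calculation yields a 15.2 kcal/mol barrier in electronic energy above the separated molecules at M06-2X/def2-TZVP//B3LYP-D3(BJ)/def2-SVP in the gas phase. The two sides of the step show a reaction energy that comes to -55.5 kcal/mol in electronic energy between the separate, relaxed molecules of the two sides at M06-2X/def2-TZVP//B3LYP-D3(BJ)/def2-SVP in the gas phase. Going from B3LYP-D3(BJ)/def2-SVP to M06-2X/def2-TZVP//B3LYP-D3(BJ)/def2-SVP, in electronic energy in the gas phase, raises the barrier, counted from the separated molecules, by 4.4 kcal/mol.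

What does ωB97X-D/def2-TZVP, with that basis set and another functional, give on the same geometries? Here the step has a 16.3 kcal/mol barrier in electronic energy above the separated molecules at ωB97X-D/def2-TZVP//B3LYP-D3(BJ)/def2-SVP in the gas phase. Between reactants and product, the same geometries yield a reaction energy that comes to -58.8 kcal/mol in electronic energy between the separate, relaxed molecules of the two sides at ωB97X-D/def2-TZVP//B3LYP-D3(BJ)/def2-SVP in the gas phase. Going from B3LYP-D3(BJ)/def2-SVP to ωB97X-D/def2-TZVP//B3LYP-D3(BJ)/def2-SVP, in electronic energy in the gas phase, raises the barrier, counted from the separated molecules, by 5.5 kcal/mol.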